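On seeing `N[c:5]1[cH:2][o:9][c:1](=O)[nH:3]1` and its open-chain product `N/[C:5]([CH:2]=[O:9])=[N:3]/[CH:1]=O`, the forecaster thought at once of a hydrogen shift between two atoms that are directly bonded. H3 sits on the ring nitrogen N3, and C1 is the carbonyl carbon next to it. In the drawn reaction N3-H3 breaks, C1-H3 forms and the ring bond O9-C1 breaks. This opens the five-membered ring: C1 ends as a formyl group on N3, and O9 ends as the oxygen of an aldehyde on C2.

What would such a shift cost? The forecaster reasoned that the hydrogen would have to pass through a tight arrangement bridging two neighbouring atoms. It reasoned that delocalisation around the ring would be given up on the way, and that a firm carbon-oxygen bond of the carbamate unit would have to be cleaved as well. The forecaster thought that the amino group on C5 and the carbonyl oxygen on C1 could offset only a part of this cost. The barrier was therefore expected to stand above what pericyclic reactions usually need.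

How should the transition state look? The forecaster pictured the migrating hydrogen roughly midway between N3 and C1, with N3-H3 expected to be stretched accordingly. It argued that O9-C1 would have to be substantially cleaved before C1 could accept the hydrogen, so that this bond should be long. The forecaster judged that with so much reorganisation already present the transition state would be late.

Now to the calculation, geometry before energy. In the reactant the optimised structure has an N3-H3 distance of 1.01 Å at the reactant end of the path. At the saddle point the hydrogen has moved away from nitrogen, and the structure shows an N3-H3 distance of 1.53 Å at the transition state. On this bond to hydrogen: the forecast of 1.32 Å for N3-H3 is 0.21 Å shorter than the calculated value.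

The new bond to carbon comes next. The hydrogen is found with a C1-H3 distance of 1.28 Å, and the finished formyl group has a C1-H3 distance of 1.12 Å at the product end of the path.

What of the ring bond? The starting ring has an O9-C1 distance of 1.37 Å at the reactant end of the path, and at the saddle point the calculation finds an O9-C1 distance of 1.53 Å at the transition state. The forecast of 1.95 Å for O9-C1 is 0.42 Å longer than the calculated value.

How far has each bond come at that point? A word on the measures: charges are IAO charges and bond orders are Wiberg bond orders in the IAO basis, at B3LYP-D3(BJ)/def2-SVP. By these measures N3-H3 has made 70% of its change in bond order at the transition state, and C1-H3 has made 54% of its change in bond order. For the ring bond, O9-C1 has made 31% of its change in bond order. The two breaking bonds can be set side by side: the bond order of O9-C1 at the transition state, 0.71, is larger than that of N3-H3, 0.28. As for the sequence, along the path O9-C1 lags behind N3-H3, and along the path C1-H3 changes before O9-C1. The forecaster's guess that O9-C1 would be substantially cleaved before C1 accepted the hydrogen does not hold. The path has a single stage.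

Where, then, does the saddle point stand between the two ends? The computed bond orders say that on average the three forming and breaking bonds stand at 51% of their change in bond order at the transition state. As to its place on the path, the blind forecast that the transition state would be late does not hold: this is a central transition state.

The energy remains. The convention is this: the level is M06-2X/def2-TZVP//B3LYP-D3(BJ)/def2-SVP in the gas phase and the energies are given in electronic energy, unless something else is named; a barrier is counted from the minimum at the reactant end of the path. The opened chain lies at a reaction energy of 21.4 kcal/mol in electronic energy between the minima at the two ends of the path at M06-2X/def2-TZVP//B3LYP-D3(BJ)/def2-SVP in the gas phase. For the climb to the saddle point the computation yields a barrier in electronic energy above the minimum at the reactant end of the path at M06-2X/def2-TZVP//B3LYP-D3(BJ)/def2-SVP in the gas phase that comes to 79.6 kcal/mol. Concerning that height, the blind forecast of 58.0 kcal/mol for the barrier in electronic energy above the minimum at the reactant end of the path at M06-2X/def2-TZVP//B3LYP-D3(BJ)/def2-SVP in the gas phase lies 21.6 kcal/mol under the calculated value.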